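`CC(=O)O[C@:2]1(C)[CH2:5][CH:3]=[N:7]1>>CC(=O)O/[C:2](C)=[N:7]/[CH:3]=[CH2:5]`

`C[Si](C)(C)O[C@:2]1(C)[CH2:5][CH:3]=[N:7]1>>C[Si](C)(C)O/[C:2](C)=[N:7]/[CH:3]=[CH2:5]`

Taken from left to right as drawn, the one reaction is a four-electron ring opening of a 1-azetine and so is the other.

Both reactions share one four-membered ring, and the same bonds change in each. On the left-hand side of the acetoxy member and of the trimethylsiloxy member, the ring runs C2, C5, C3, N7 and back to C2. C2 is a ring carbon carrying a methyl group and the oxygen of the varied group, C5 is a ring methylene, and C3 and N7 share a double bond. On the right-hand side of each member stands an open chain, running C5, C3, N7, C2, with C5 as a methylene end. Reading across the two sides as a chemist reads any drawing, C5-C2 breaks, and the ring is gone. C5-C3 rises to a double bond, N7-C2 rises to a double bond, and C3-N7 drops to a single bond. The one group that is changed is the group on C2: an acetoxy group in the acetoxy member, a trimethylsiloxy group in the trimethylsiloxy member. It sits on C2 on each side, bound through its oxygen, and C2 is an atom whose bonds change. On the left-hand side, that carbon is the ring carbon at the C5-C2 bond; on the right-hand side, it is the chain carbon at the N7-C2 double bond.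

The reaction energies compared are electronic ones, for the gas phase; lower means further towards the negative; at 1.0 kcal/mol or less apart, two reaction energies are too close to call; reactants and products keep the structures optimised at B3LYP-D3(BJ)/def2-SVP, at whichever level their energy is computed; one definition serves both members: right-hand side less left-hand side, taken between the reactant and the product, each at its lowest located minimum.

At B3LYP-D3(BJ)/def2-SVP the reaction energy of the acetoxy member is -10.4 kcal/mol and that of the trimethylsiloxy member -19.3 kcal/mol; the trimethylsiloxy member's reaction energy is the lower of the two, by 8.9 kcal/mol.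

For the reaction energy at ωB97M-V/def2-TZVP the calculation returns -4.7 kcal/mol for the acetoxy member and -13.8 kcal/mol for the trimethylsiloxy member, so that the trimethylsiloxy member lies 9.1 kcal/mol lower.

Run the trimethylsiloxy member's reaction forwards and the acetoxy member's backwards, on paper: the energy of that exchange is the trimethylsiloxy member's reaction energy less the acetoxy member's.

Putting ωB97M-V/def2-TZVP in place of B3LYP-D3(BJ)/def2-SVP shifts the acetoxy member's reaction energy by +5.7 kcal/mol and the trimethylsiloxy member's by +5.5 kcal/mol; the difference was -8.9 kcal/mol and becomes -9.1 kcal/mol: a change of 0.2 kcal/mol.

In this class, where 399 pairs of 336 reactions are counted, the median sizes are 5.2 kcal/mol for the shift of a reaction energy and 0.8 kcal/mol for the change of a difference; in eight pairs out of ten the change stays at 1.6 kcal/mol or less; a lower member is named at B3LYP-D3(BJ)/def2-SVP in 308 pairs; at ωB97M-V/def2-TZVP that member stays lower in 261, gives way in none, and the call is too close in 47; this pair is part of that count.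

For one more pair from the class, the difference at B3LYP-D3(BJ)/def2-SVP serves as the estimate at ωB97M-V/def2-TZVP, to within 1.6 kcal/mol eight times out of ten; the lower member stays the lower in 261 of 308 pairs that can be ranked; for a single reaction energy the median shift is 5.2 kcal/mol, two times the difference's 0.8 kcal/mol or more; the 1.6 kcal/mol reflects how the differences scatter, not how accurate either level is.

In this pair the difference changes by 0.2 kcal/mol, within the rule's 1.6 kcal/mol; the trimethylsiloxy member stays the lower member, at B3LYP-D3(BJ)/def2-SVP and at ωB97M-V/def2-TZVP.

How often such an estimate holds was counted on some computed cases of the class; for further cases it may hold less often.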